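What comes first to mind on seeing `Clc1cc(Cl)c[n:8]c1.C[C:6]1(C(F)(F)F)[O:2][O:7]1>>Clc1cc(Cl)c[n+:8]([O-:2])c1.C[C:6](C(F)(F)F)=[O:7]`? The forecaster thought of a direct transfer of an oxygen atom, with the lone pair on N8 attacking O2.

As drawn, from left to right, this step is an oxidation of a pyridine at nitrogen to its N-oxide by a dioxirane.

Partner A is `Clc1c[n:8]cc(Cl)c1`, which bears N8, and partner B is `C[C:6]1(C(F)(F)F)[O:2][O:7]1`, which bears O2, C6 and O7.

What does the drawing itself give? Partner A is a six-membered ring with one nitrogen, N8, and chlorine atoms on the two ring carbons meta to N8. Partner B is a three-membered ring of C6, O2 and O7, and C6 also carries a methyl group and a trifluoromethyl group. On the right, O2 is bonded to N8, with a formal negative charge on O2 and a formal positive charge on N8. N8-O2 forms, O2-O7 and O2-C6 break, and O7-C6 rises to a double bond.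

How high should the barrier be? The forecaster reasoned that the trifluoromethyl group would pull electron density from the three-membered ring. The peroxide oxygens should then be more electrophilic and the ring should be weaker. This oxidant should therefore be better than a dialkyl one and should lower the barrier. The two chlorine atoms should make the nitrogen lone pair a poorer nucleophile than in the parent heterocycle, and that should raise the barrier. The forecaster concluded that the two effects would pull in opposite directions.

What should the transition state look like? The forecaster pictured the stretching of the weak O2-O7 bond as the first event, with the nitrogen lone pair pushing into its antibonding orbital. That bond should be well on its way to breaking. O2-C6 should stay almost intact until past the transition state and should be only slightly stretched, because the carbonyl should form only once the oxygen had departed. Since the overall reaction should be strongly exothermic, the transition state should come early along the path.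

Now the energies of the calculation. Unless something else is named, an energy here is an enthalpy at ωB97M-V/def2-TZVP on geometries from B3LYP-D3(BJ)/def2-SVP in the gas phase and a barrier is counted from the separated molecules. The step as a whole has a reaction energy that comes to -25.1 kcal/mol between the separate, relaxed molecules of the two sides, in enthalpy at ωB97M-V/def2-TZVP//B3LYP-D3(BJ)/def2-SVP in the gas phase. Next comes the climb. Level after level on the same structures (the saddle point and the minima on both sides, from B3LYP-D3(BJ)/def2-SVP), the barrier in enthalpy above the separated molecules in the gas phase reads 5.4 kcal/mol at B3LYP-D3(BJ)/def2-SVP, 12.1 kcal/mol at B3LYP/6-31G(d), 12.0 kcal/mol at ωB97X-D/6-311+G(d,p), 14.3 kcal/mol at ωB97X-D/def2-SVP and 16.7 kcal/mol at ωB97M-V/def2-TZVP. The blind forecast of 13.0 kcal/mol for the barrier in enthalpy above the separated molecules at ωB97M-V/def2-TZVP//B3LYP-D3(BJ)/def2-SVP in the gas phase was 3.7 kcal/mol too low.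

What does a continuum around the molecules do to that climb? At B3LYP-D3(BJ)/def2-SVP, in electronic energy, the SMD (solvation model based on density) continuum model of toluene in place of the gas phase lowers the barrier, counted from the separated molecules, by 2.8 kcal/mol. At B3LYP-D3(BJ)/def2-SVP, in electronic energy, the SMD (solvation model based on density) continuum model of acetonitrile in place of the gas phase lowers the barrier, counted from the separated molecules, by 6.3 kcal/mol.

Where does the charge go? The frontier orbitals open this question. Partner A has the HOMO of partner A at -7.2 eV at B3LYP-D3(BJ)/def2-SVP and the LUMO of partner A at -1.5 eV at B3LYP-D3(BJ)/def2-SVP. Partner B has the HOMO of partner B at -8.2 eV at B3LYP-D3(BJ)/def2-SVP and the LUMO of partner B at -1.4 eV at B3LYP-D3(BJ)/def2-SVP. Between the two partners, the gap from the HOMO of partner B to the LUMO of partner A at B3LYP-D3(BJ)/def2-SVP, 6.7 eV, is larger than the gap from the HOMO of partner A to the LUMO of partner B at B3LYP-D3(BJ)/def2-SVP, 5.9 eV. By bond order is meant the Wiberg bond order in the IAO basis, by charge the IAO charge, at B3LYP-D3(BJ)/def2-SVP. Partner A has given up 0.50 e of charge at the transition state, and partner B has taken up 0.50 e of charge at the transition state. The atom N8 carries -0.26 e on N8 at the reactant end of the path and 0.02 e on N8 at the transition state. The atom O7 carries -0.23 e on O7 at the reactant end of the path and -0.48 e on O7 at the transition state.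

What do the bonds measure in the optimised structures? The peroxide bond has an O2-O7 distance of 1.50 Å at the reactant end of the path and an O2-O7 distance of 1.95 Å at the transition state. The forecast of 2.00 Å for O2-O7 was 0.05 Å too long, which counts as a hit. The ring bond from O2 to C6 has an O2-C6 distance of 1.37 Å at the reactant end of the path and an O2-C6 distance of 1.46 Å at the transition state. The forecast of 1.48 Å for O2-C6 was 0.02 Å too long, which counts as a hit. The bond to nitrogen has an N8-O2 distance of 1.77 Å and an N8-O2 distance of 1.27 Å at the product end of the path.

How far has each bond come at the saddle point? The structure there has an N8-O2 bond order of 0.52 at the transition state and an O7-C6 bond order of 1.17. In addition, the bond order of O2-O7 at the transition state, 0.43, is smaller than that of O2-C6, 0.81. O2-O7 has made 56% of its change in bond order at the transition state, while N8-O2 has made 41% of its change in bond order. O2-C6 has made 15% of its change in bond order. On average the three forming and breaking bonds stand at 37% of their change in bond order. The blind forecast that the transition state would be early holds: the saddle point is early.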